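`[CuH:1]<-1<-2(<-[CH:3](=[CH2:2]2)CS/C=C(\n2c(C(c3ccc(Cl)cc3)=O)noc2=O)C)<-[P](C)(C)CCC[P]1(C)C`

First, what touches the metal: phosphorus atoms from a chelating ligand, the hydride H1, and the alkene C2-C3 held side-on, all on Cu1. `[CuH:1]<-1<-2(<-[CH:3](=[CH2:2]2)CS/C=C(\n2c(C(c3ccc(Cl)cc3)=O)noc2=O)C)<-[P](C)(C)CCC[P]1(C)C>>[Cu:1]<-1(<-[P](CCC[P]1(C)C)(C)C)[CH2:2][CH2:3]CS/C=C(/C)n1c(noc1=O)C(c1ccc(cc1)Cl)=O`. At the start Cu1 holds bis(dimethylphosphino)propane. That ligand makes a chelate ring with Cu1 and stays on the metal in both drawings, a spectator in this step. The alkene is a terminal one: C2 is a bare methylene end, and C3 carries the long side chain. That chain is a thioether leading to another alkene, and this alkene carries, through nitrogen, a ring of carbon, nitrogen and oxygen atoms with a carbonyl on it; a chlorobenzoyl group sits on that ring. Everything out along the chain goes through the step unchanged. What happens here is an insertion of an alkene into a copper-hydrogen bond that leaves copper on the end carbon. As drawn, C3-H1 forms, and Cu1-H1 and Cu1-C3 break. In the end drawing we have an alkyl copper: the chelate is still on Cu1, Cu1 holds C2, and C3 is now a methylene inside the chain. A neural network potential named OrbMol v2 supplied both geometries and energies; the potential was trained to reproduce ωB97M-V/def2-TZVPD, and a small network, taught at that level on copper hydride insertions that leave copper on the inner carbon and on like steps at other metals, but on none that leave copper on the end carbon, corrected both geometries and energies.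

Now the things the drawing leaves open. Which alkene carbon takes H1, and who decided that? The drawing fixed the direction of addition, the calculation did not choose it, and the direction with Cu1 on C3 is not told here. Does the hydride have other targets on this molecule, such as the ketone or the other alkene? Whether the hydride would take another group of the molecule first was not examined. What comes before and after this step? The remaining steps of the cycle were not calculated. What spin state goes with these structures? The complex was taken as a singlet throughout.

Now the shape at each point, hydride first. Cu1-H1 moves from 1.57 Å in the first minimum to 1.61 Å at the saddle. Cu1-C3 is 2.13 Å in the first minimum and 2.10 Å at the saddle point. Then the alkene and the new contact. C3-C2 is 1.37 Å in the first minimum and 1.42 Å in the transition state. C3-H1 is 1.64 Å at the saddle. Bond lengths at the end are left out, as too few were checked.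

Now the energies, from the start through the saddle to the second minimum. Gas-phase electronic energy is meant, measured from the first minimum. The path passes through a saddle point 6.5 kcal/mol above the start. One starting conformer stands behind the barrier. The step ends 17.2 kcal/mol below its start. Electronic energies contain no zero-point energy, while a hydrogen moves in this step.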